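`CO/[C:6]([C:5](C)=[O:7])=[C:3](\C)[CH3:2]`

As drawn, the carbon C2 belongs to a methyl group on C3, which carries a second methyl group and is double-bonded to C6; C6 bears a methoxy group, and C5, the carbonyl carbon joined to C6, bears a methyl group and the oxygen O7: `CO/[C:6]([C:5](C)=[O:7])=[C:3](\C)[CH3:2]>>CO/[C:6](=[C:5](\C)[OH:7])[C:3](C)=[CH2:2]`. The step drawn here, read from left to right, is a [1,5] sigmatropic shift of hydrogen from a methyl group, cis to the carbonyl group, to the oxygen of an enone or enal, giving a dienol. The left side is an enone whose oxygen O7 carries no hydrogen, and the right side is a dienol, with a hydroxyl group on C5 and a methylene end at C2. The atoms C2, C3, C6, C5 and O7 form the chain along which the bonds change. H2 passes from C2 to O7: H2-O7 is the new bond, and H2-C2 is gone. C2-C3 rises to a double bond, and C6-C5 rises to a double bond. C3-C6 drops to a single bond, and C5-O7 drops to a single bond. The energies are electronic, in the gas phase; one set of geometries, optimised at B3LYP-D3(BJ)/def2-SVP, serves both levels; by reaction energy is meant the difference between the reactant and the product, each at its lowest located minimum. For this step the calculation gives a reaction energy of 10.2 kcal/mol at M06-2X/def2-TZVP and of 11.7 kcal/mol at ωB97M-V/def2-TZVP: the reaction energy shifts by +1.5 kcal/mol. Over 153 counted steps of this class, shifts run from +1.5 kcal/mol to +2.0 kcal/mol in eight cases of ten, with a median of +1.8 kcal/mol; among those counted, this step lies at the lower end of that span. With a further step of this class in hand, its reaction energy at M06-2X/def2-TZVP plus 1.8 kcal/mol stands for the one at ωB97M-V/def2-TZVP, usually to within 0.3 kcal/mol, as far as that span reaches from the median; that margin is on the change of level alone. This step by the rule: 10.2 kcal/mol plus 1.8 kcal/mol comes to 12.0 kcal/mol; at ωB97M-V/def2-TZVP the calculation gives 11.7 kcal/mol; 0.3 kcal/mol apart, inside the margin.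

How often such an estimate holds was counted on some computed cases of the class; for further cases it may hold less often.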